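Groups at the reacting atoms, straight off the drawing: `O=[c:3]1[o:9][c:8](-c2ccc(-c3ccccc3Cl)s2)[n:1][s:6]1>>O=[C:3]=[O:9].Clc1ccccc1-c1ccc([C:8]#[N+:1][S-:6])s1`. The step drawn here, read from left to right, is a loss of carbon dioxide from a 1,3,4-oxathiazol-2-one to a nitrile sulfide.

The heterocycle of the reactant is five-membered, with one oxygen, one sulfur, one nitrogen and two carbons. Going round it: C3, O9, C8, N1, S6, and back to C3. C3 is the carbonyl carbon: it carries an exocyclic oxygen and has O9 and S6 as its ring neighbours. C8 carries the one substituent on the ring, a thiophene joined through a carbon next to the thiophene sulfur. The other carbon flanking that sulfur carries a phenyl ring, and chlorine sits on the phenyl carbon beside that link. N1 and S6 carry nothing outside the ring. O9 links C3 to C8, and N1 links C8 to S6.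

Two ring bonds break: C8-O9 and S6-C3. Those two cuts split the ring into two fragments. One holds C3, O9 and the exocyclic oxygen. The other holds C8, N1, S6 and the whole aryl substituent. No bond of the thiophene or the chlorophenyl ring changes in this step, and the link from C8 to the thiophene stays in place.

C3-O9 rises to a double bond, and C3 now bears two doubly bonded oxygens in `O=C=O`. In `[S-:6][N+:1]#[C:8]c1ccc(-c2ccccc2Cl)s1`, C8-N1 is drawn as a triple bond, N1 bears a formal positive charge, and S6 is a terminal atom on N1 with a formal negative charge.

Counted from the reactant at its lowest located minimum: electronic energies, gas phase, geometries from B3LYP-D3(BJ)/def2-SVP throughout.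

From B3LYP/def2-SVP to B3LYP-D3(BJ)/def2-SVP this step's barrier goes from 34.3 kcal/mol to 34.0 kcal/mol: by -0.3 kcal/mol. Of its class 97 steps are computed alike: for them that move has a median of -0.2 kcal/mol, and eight of ten lie between -0.4 kcal/mol and -0.1 kcal/mol: this step lies inside that span. The class's median move, -0.2 kcal/mol, is small: what counts on a next step of this class computed alike is the allowance: the barrier at B3LYP/def2-SVP with the median added came within 0.2 kcal/mol of the barrier at B3LYP-D3(BJ)/def2-SVP in eight of ten or more of these steps. Tried on this step: 34.1 kcal/mol expected, 34.0 kcal/mol found at B3LYP-D3(BJ)/def2-SVP: off by 0.1 kcal/mol, inside the allowance. With the geometries unchanged, a better level, ωB97M-V/def2-TZVP, gives this step a barrier of 42.4 kcal/mol.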